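`c1ccc([CH:4]=[N+:1]=[N-:2])cc1.FC(F)(F)[C:5]#[CH:7]`

The ring of reacting atoms at the saddle point has five members, C4, N1, N2, C5 and C7, and all five stand in this reaction: `c1ccc([CH:4]=[N+:1]=[N-:2])cc1.FC(F)(F)[C:5]#[CH:7]>>FC(F)(F)[C:5]1=[CH:7][C@@H:4](c2ccccc2)[N:1]=[N:2]1`. The step drawn here, read from left to right, is a 1,3-dipolar cycloaddition of a diazo compound to an alkyne.

Which atoms does the diazo compound bring? It is phenyldiazomethane, `[N-:2]=[N+:1]=[CH:4]c1ccccc1`, and it supplies a chain of three atoms, C4, N1 and N2. C4 bears a phenyl group and one hydrogen. N1 stands in the middle of the chain with a formal positive charge. N2 stands at its end with a formal negative charge and carries no substituent.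

Which atoms does the alkyne bring? The alkyne, `[CH:7]#[C:5]C(F)(F)F`, supplies the other two, C5 and C7, joined by a triple bond. C7 is the terminal carbon and bears one hydrogen. C5 bears the trifluoromethyl group.

Which atoms of the two molecules become bonded? Two bonds form, one at each end of the chain. C4-C7 joins the phenyl-bearing carbon to the terminal alkyne carbon. N2-C5 joins the end nitrogen to the alkyne carbon that bears the trifluoromethyl group.

What becomes of the bonds already present? C4-N1, double as drawn in the diazo compound, drops to a single bond. C7-C5, triple as drawn in the alkyne, is a double bond in the product. N2-N1 is drawn double on both sides of the arrow.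

What is new in the product? The product `FC(F)(F)[C:5]1=[CH:7][C@@H:4](c2ccccc2)[N:1]=[N:2]1` holds a new ring of five atoms, closed by C4-C7 and N2-C5. C4 now bears hydrogen, the phenyl group, N1 and C7, and it is a stereocentre, drawn in one configuration. C7 bears its hydrogen, C5 bears the trifluoromethyl group, and N1 and N2 carry no formal charge.

B3LYP-D3(BJ)/def2-SVP for energies, geometries and harmonic frequencies alike, ideal gases at 298.15 K and 1 atm each; in this class two molecules meet at the saddle point, and barriers count from the separated molecules. From electronic to Gibbs free energy a barrier adds three changes: zero-point energy, thermal enthalpy, and entropy times minus the temperature. The barrier goes from 8.4 kcal/mol in electronic energy to 20.6 kcal/mol in free energy: by +12.2 kcal/mol. Two molecules become one unit at the saddle point, so free motion turns into vibration: the entropy term alone comes to +11.7 kcal/mol. In the 227 reactions counted for this class the median correction is +12.8 kcal/mol, four in five from +11.6 kcal/mol to +14.4 kcal/mol; here it lies inside that range. What to try on a further reaction of the class: add 12.8 kcal/mol, allow a margin of 1.6 kcal/mol; at least four cases in five stayed inside that. Here: 21.2 kcal/mol by the sum, 20.6 kcal/mol by the calculation: 0.6 kcal/mol apart, inside the margin.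

How often such an estimate holds was counted on some computed cases of the class; for further cases it may hold less often.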